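Take `C[CH:3]1N[C:1]1(N)[OH:7].[CH2:5]=[CH2:6]>>C[CH:3](N[C:1](N)=[O:7])[CH2:6][CH3:5]` and ask which bonds have to be made and broken among the named atoms. A carbon-carbon bond forms, a carbon-hydrogen bond forms, a carbon-carbon bond breaks, a hydrogen-oxygen bond breaks, a carbon-oxygen single bond becomes a double bond and a carbon-carbon double bond becomes a single bond: this pattern the step shares with the other members of its class, steps that start from two molecules, all from a public data set, all recomputed at one level. The class takes in which changing bonds share an atom and leaves out all else in a structure; in size the members go up to 10 non-hydrogen atoms.

Now put labels on that list, starting from the two molecules. What are they? One is `C[CH:3]1N[C:1]1(N)[OH:7]`, a three-membered ring of C3, C1 and one nitrogen. C3 carries a methyl group and one hydrogen. C1 carries an amino group and a hydroxyl group, whose oxygen is O7 and whose hydrogen is H7. The other is ethene, `[CH2:5]=[CH2:6]`, with C5 and C6 as its two methylene ends. Where does the ring open? At C3-C1: that bond breaks, and the three-membered ring is lost. What does C3 bind in its place? The new bond C3-C6 forms to one end of the ethene. And the hydrogen? O7-H7 breaks, and C5-H7 forms at the other end. C1-O7 rises to a double bond, and C6-C5 drops to a single bond. At the saddle point the reacting atoms C3, C1, O7, H7, C5 and C6 form a ring of six atoms. In the product, `[CH3:5][CH2:6][CH:3](C)N[C:1](N)=[O:7]`, you find a urea unit: C1 now bears O7 as a carbonyl oxygen, the amino group and the nitrogen. That nitrogen links C1 to C3, and C3 now bears C6, a methylene carbon joined to C5, which has become a methyl end carrying the former H7.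

The two barriers told here count from the separated molecules; in this class two molecules meet at the saddle point; all at B3LYP-D3(BJ)/def2-SVP, geometries and harmonic frequencies too, as ideal gases at 298.15 K and 1 atm each. A free energy of activation holds more than the electronic barrier: the changes in zero-point energy and thermal enthalpy, and the entropy change times minus the temperature. +9.0 kcal/mol: that is the correction of this step, whose barrier is 35.7 kcal/mol in electronic energy and 44.7 kcal/mol in free energy. The entropy term alone comes to +11.7 kcal/mol: at the saddle point two molecules move as one unit, and free motion has turned into vibration. 67 steps counted for the class: a median correction of +9.3 kcal/mol, four in five between +7.6 kcal/mol and +10.8 kcal/mol; this step's correction lies inside that range. The rule to carry over: electronic barrier plus 9.3 kcal/mol gives the barrier in free energy, within 1.7 kcal/mol for at least four in five counted steps. Here: 35.7 kcal/mol plus 9.3 kcal/mol makes 45.0 kcal/mol, against 44.7 kcal/mol computed: 0.3 kcal/mol apart, inside the margin. With the geometries unchanged, a better level, ωB97M-V/def2-TZVP, gives this step an electronic barrier of 46.8 kcal/mol.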